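`c1ccc(-[c:4]2[n:2][n:8][n:3](-c3ccco3)[n:9]2)cc1`

A phenyl group sits on the ring carbon C4 of the reactant, and a furan ring sits on the ring nitrogen N3; the reaction as drawn is `c1ccc(-[c:4]2[n:2][n:8][n:3](-c3ccco3)[n:9]2)cc1>>c1ccc([C:4]#[N+:9][N-:3]c2ccco2)cc1.[N:2]#[N:8]`. The step drawn here, read from left to right, is a loss of dinitrogen from a 2,5-disubstituted tetrazole to a nitrile imine.

How are the reacting atoms linked in the reactant? Its central ring has five members, one carbon and four nitrogens. C4 is bonded to N2 and to N9, N2 is bonded to N8, and N3 is bonded to both N8 and N9. The furan ring is attached to N3 through the carbon next to its oxygen, and the phenyl group is attached to C4 through one of its ring carbons. N2, N8 and N9 carry no substituent, and no atom of the reactant carries a formal charge.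

Which bonds break? Two do, both in the central ring: C4-N2 and N3-N8. Each of them joins one atom of the pair N2 and N8 to the rest of the ring, and with both gone that pair stands free as `N#N`.

What is new in that pair? N8-N2, a ring bond in the reactant, is drawn as a triple bond in dinitrogen, and neither atom bears anything else.

What is new in the other product, `[C:4](#[N+:9][N-:3]c1ccco1)c1ccccc1`? The central ring is gone, and C4, N9 and N3 make up an open chain. C4-N9 is drawn as a triple bond, and C4 still bears the phenyl group. N9 carries a formal positive charge. N3 carries a formal negative charge and still bears the furan ring.

Electronic energies in the gas phase, barriers from the reactant at its lowest located minimum; both levels on geometries from B3LYP-D3(BJ)/def2-SVP. This step's barrier reads 33.0 kcal/mol at B3LYP-D3(BJ)/def2-SVP and 29.5 kcal/mol at B3LYP-D3(BJ)/def2-TZVP, a move by -3.5 kcal/mol. Its class, 171 steps computed alike, has a median of -3.5 kcal/mol for that change, with eight of ten from -3.8 kcal/mol to -3.1 kcal/mol: this step lies inside that span. What to allow for on a next step of this class computed alike: 0.4 kcal/mol around the barrier at B3LYP-D3(BJ)/def2-SVP with the class's median added, as in eight of ten or more of these steps. For this step too the sum came within the allowance: 29.5 kcal/mol, 0.0 kcal/mol from its barrier at B3LYP-D3(BJ)/def2-TZVP; without the median added the miss is 3.5 kcal/mol; this step is itself among the 171 steps counted.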